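Start with what hangs on the reacting atoms in `COC[N+:8](=[CH2:5])[C-:6](C#N)[C:1](C)=[O:7]>>COC[N:8]1[CH2:5][O:7][C:1](C)=[C:6]1C#N`. N8 carries a methoxymethyl group, a double bond to the methylene end C5 and a formal plus charge. C6, bonded to N8, carries a formal minus charge, a cyano group and an acetyl group, whose carbonyl carbon is C1 and whose oxygen is O7. The step drawn here, read from left to right, is a ring closure of an acyl azomethine ylide to a 4-oxazoline. The new bond is C5-O7. The product has a five-membered ring holding one nitrogen and one oxygen. In the same step, N8-C5 drops to a single bond, C1-O7 drops to a single bond and C6-C1 rises to a double bond.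

The practical question is how high the barrier to this closure stands. And when somebody quotes that barrier in another kind of energy, or from another method, how far does the figure move?

To put a figure on it: unless something else is named, an energy here is an electronic energy at ωB97M-V/def2-TZVP on geometries from B3LYP-D3(BJ)/def2-SVP in the gas phase and a barrier is counted from the reactant at its lowest located minimum. For this closure the calculation finds a barrier of 6.4 kcal/mol above the reactant at its lowest located minimum, in electronic energy at ωB97M-V/def2-TZVP//B3LYP-D3(BJ)/def2-SVP in the gas phase.

Now climb the ladder of energy kinds. One rung on, the closure shows a barrier of 6.6 kcal/mol above the reactant at its lowest located minimum, in electronic energy with zero-point energy at ωB97M-V/def2-TZVP//B3LYP-D3(BJ)/def2-SVP in the gas phase. The next rung brings a barrier of 6.0 kcal/mol above the reactant at its lowest located minimum, in enthalpy at ωB97M-V/def2-TZVP//B3LYP-D3(BJ)/def2-SVP in the gas phase. Then comes a barrier of 7.6 kcal/mol above the reactant at its lowest located minimum, in free energy (harmonic, 1 atm) at ωB97M-V/def2-TZVP//B3LYP-D3(BJ)/def2-SVP in the gas phase.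

Soft vibrations get a separate treatment. The treatment of low modes after Grimme gives each vibration an entropy between that of a harmonic oscillator and that of a free rotor, closer to the rotor the softer the vibration, while zero-point energy and enthalpy stay harmonic. On this footing the closure shows a barrier of 7.3 kcal/mol above the reactant at its lowest located minimum, in free energy (low modes after Grimme, 1 atm) at ωB97M-V/def2-TZVP//B3LYP-D3(BJ)/def2-SVP in the gas phase. The standard state remains, and there the closure shows a barrier of 7.6 kcal/mol above the reactant at its lowest located minimum, in free energy (harmonic, 1 M) at ωB97M-V/def2-TZVP//B3LYP-D3(BJ)/def2-SVP in the gas phase, alongside a barrier of 7.3 kcal/mol above the reactant at its lowest located minimum, in free energy (low modes after Grimme, 1 M) at ωB97M-V/def2-TZVP//B3LYP-D3(BJ)/def2-SVP in the gas phase.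

Next, keep the structures and change the method. With the saddle point and the minima on both sides kept as optimised at B3LYP-D3(BJ)/def2-SVP, the barrier in electronic energy above the reactant at its lowest located minimum in the gas phase comes to 7.9 kcal/mol at B3LYP-D3(BJ)/def2-SVP, 8.0 kcal/mol at B3LYP-D3(BJ)/def2-TZVP, 7.4 kcal/mol at ωB97X-D/def2-TZVP and 6.4 kcal/mol at ωB97M-V/def2-TZVP. Two of these methods can be held against the one that made the geometries. With B3LYP-D3(BJ)/def2-SVP as the reference, B3LYP-D3(BJ)/def2-TZVP//B3LYP-D3(BJ)/def2-SVP moves the barrier, counted from the reactant at its lowest located minimum, by no more than 0.1 kcal/mol, in electronic energy in the gas phase: the two values count as about the same. With B3LYP-D3(BJ)/def2-SVP as the reference, ωB97X-D/def2-TZVP//B3LYP-D3(BJ)/def2-SVP moves the barrier, counted from the reactant at its lowest located minimum, by no more than 0.5 kcal/mol, in electronic energy in the gas phase: the two values count as about the same.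

That leaves the far end of the path, the finished ring. The step has a reaction energy that comes to -6.6 kcal/mol between the minima at the two ends of the path, in electronic energy at B3LYP-D3(BJ)/def2-SVP in the gas phase. It also has a reaction energy that comes to -12.5 kcal/mol between the minima at the two ends of the path, in electronic energy at ωB97M-V/def2-TZVP//B3LYP-D3(BJ)/def2-SVP in the gas phase.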